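`C[CH:5]=[C:9]=O.C[CH:4]=[C:6]=O`

A methyl group and a hydrogen sit on C5 and on C4, and a doubly bound oxygen sits on C9 and on C6, in `C[CH:5]=[C:9]=O.C[CH:4]=[C:6]=O>>C[C@@H:5]1[C:9](=O)[C@H:4](C)[C:6]1=O`. As drawn, from left to right, this step is a [2+2] cycloaddition of two ketenes to a cyclobutane-1,3-dione.

What are the molecules on the two sides? Both reactants are one and the same ketene, and the labels alone tell them apart. The product is a single molecule, a four-membered carbon ring bearing two methyl groups and two ketone groups.

Which bonds are new? C5-C6 forms between the two reactants, and C9-C4 forms between them as well, so a ring closes.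

Which bonds are gone? No bond is drawn as broken. C5-C9 drops to a single bond, and C4-C6 drops to a single bond.

What stands at the reacting atoms in the product? C5 and C4 are stereocentres, each with its configuration drawn. Each of C9 and C6 has two carbon neighbours, where it had one in its reactant.

Reaction energies are differences between the separate, relaxed molecules of the two sides; both levels are run on one set of geometries, from B3LYP-D3(BJ)/def2-SVP; the energies are electronic, in the gas phase.

For this step the calculation gives a reaction energy of -30.2 kcal/mol at B3LYP-D3(BJ)/def2-SVP and of -23.5 kcal/mol at B3LYP-D3(BJ)/def2-TZVP: the reaction energy shifts by +6.7 kcal/mol.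

Among the 52 steps counted for this class, the shift has a median of +6.9 kcal/mol, eight of ten from +6.0 kcal/mol to +8.0 kcal/mol; this step is among those counted and lies inside that span.

For a further step of this class, the class's rule gives that step's reaction energy at B3LYP-D3(BJ)/def2-TZVP as the one at B3LYP-D3(BJ)/def2-SVP plus 6.9 kcal/mol, with a margin of 1.1 kcal/mol, as far as that span reaches from the median; the margin tells how well the one level can stand in for the other in this class, not how accurate either is.

Applied to this step, the rule turns -30.2 kcal/mol into -23.3 kcal/mol (plus 6.9 kcal/mol); the calculation at B3LYP-D3(BJ)/def2-TZVP has -23.5 kcal/mol, a gap of 0.2 kcal/mol, inside the margin. B3LYP-D3(BJ)/def2-TZVP puts this step's reaction energy too high: on the same geometries ωB97M-V/def2-TZVP gives -30.0 kcal/mol.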